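The 4-methoxyphenyl member: `COc1ccc([C:6]2=[CH:5][S:9][C@@H:1]2C)cc1>>COc1ccc(/[C:6]([CH:5]=[S:9])=[CH:1]\C)cc1`. The nitro member: `C[C@@H:1]1[S:9][CH:5]=[C:6]1[N+](=O)[O-]>>C/[CH:1]=[C:6](\[N+](=O)[O-])[CH:5]=[S:9]`.

Taken from left to right as drawn, each of the two reactions is a four-electron ring opening of a 2H-thiete.

One thing differs between the two members: the group on C6, 4-methoxyphenyl in one and nitro in the other. Everything else in the drawings is shared, so the bond changes get told once for both. Left-hand side: a four-membered ring holding one sulfur atom. Its atoms in order are C1, S9, C5 and C6. C1 carries the methyl group and is a stereocentre, and the ring's double bond lies between C5 and C6. Right-hand side: an open chain, atoms in the order S9, C5, C6, C1, and C1 is no longer a stereocentre. S9-C1 breaks. S9-C5 rises to a double bond, C6-C1 rises to a double bond, and C5-C6 drops to a single bond. Now the group. In the 4-methoxyphenyl member, a benzene ring carbon is bonded to C6, and the methoxy group sits further off, on the ring carbon opposite that one. In the nitro member, the nitrogen of the nitro group is bonded to C6. On both sides of each reaction the group sits on C6, itself an atom whose bonds change, with C5 and C1 as its neighbours.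

Lower means further towards the negative; at 1.0 kcal/mol or less apart, two reaction energies are too close to call; what is compared throughout is the electronic reaction energy in the gas phase; structures are not part of the comparison: reactants and products are those optimised at B3LYP-D3(BJ)/def2-SVP for both levels; both reaction energies are defined alike: the difference between the reactant and the product, each at its lowest located minimum, with the left-hand side subtracted.

Taken at M06-2X/def2-TZVP, the reaction energy is -0.6 kcal/mol in the 4-methoxyphenyl member's case and 1.4 kcal/mol in the nitro member's, so that the 4-methoxyphenyl member lies 2.0 kcal/mol lower.

The 4-methoxyphenyl member has a reaction energy of -0.1 kcal/mol at ωB97M-V/def2-TZVP, the nitro member one of 1.9 kcal/mol: the 4-methoxyphenyl member is lower in reaction energy by 2.0 kcal/mol.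

Run the nitro member's reaction forwards and the 4-methoxyphenyl member's backwards, on paper: the energy of that exchange is the nitro member's reaction energy less the 4-methoxyphenyl member's.

As the level changes, the 4-methoxyphenyl member's reaction energy shifts by +0.5 kcal/mol, the nitro member's by +0.5 kcal/mol: the difference stays at +2.0 kcal/mol, the same to the tenth.

From 97 reactions of this class 120 pairs were formed and counted: the median sizes are 1.4 kcal/mol for the shift of a reaction energy and 0.4 kcal/mol for the change of a difference; in eight pairs out of ten the change stays at 0.7 kcal/mol or less; 87 pairs can be ranked at M06-2X/def2-TZVP, and at ωB97M-V/def2-TZVP the ranking is unchanged in 84, reversed in none and lost, as too close, in 3; this pair is one of the pairs counted for the class.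

In the case of one more pair from this class, the difference at M06-2X/def2-TZVP serves as the estimate at ωB97M-V/def2-TZVP, to within 0.7 kcal/mol eight times out of ten; of the 87 ranked pairs the ranking survives in 84; for a single reaction energy the median shift is 1.4 kcal/mol: at least twice a difference's 0.4 kcal/mol; the counts compare one setting with the other and give no verdict on either level.

The rule holds exactly here: the difference is the same to the tenth at both settings; the 4-methoxyphenyl member stays the lower member, at M06-2X/def2-TZVP and at ωB97M-V/def2-TZVP.

How often such an estimate holds was counted on some computed cases of the class; for further cases it may hold less often.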